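`COC(=O)CS(=O)(=O)[N:7]=[S@@:1](C)[CH2:9][CH:5]=[CH2:8]`

Let us start with what hangs on the reacting atoms. S1 carries a methyl group and the allyl chain through C9, and it has a double bond to N7. N7 carries a sulfonyl group, and that sulfonyl leads on through a methylene to a methyl ester. C9 is a methylene joined to C5, and C5 is doubly bonded to the terminal C8.

On the board we write `COC(=O)CS(=O)(=O)[N:7]=[S@@:1](C)[CH2:9][CH:5]=[CH2:8]>>COC(=O)CS(=O)(=O)[N:7]([CH2:8][CH:5]=[CH2:9])[S:1]C`.

The step drawn here, read from left to right, is a [2,3] rearrangement of an allyl sulfilimine to an N-allyl sulfenamide.

Reading across, C8-N7 forms and C9-S1 breaks. C5-C9 rises to a double bond, and C8-C5 drops to a single bond.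

What would the structures lead us to anticipate? The forecaster reasoned that N7 would carry negative charge and attack C8. It thought S1-C9 would be weak and easily stretched. It expected the sulfonyl group to slow that attack. It judged that a relaxed, well organized transition state should favour the step.

For the overall energy, the forecaster argued that a charge-separated sulfur-nitrogen double bond would give way to a normal single bond and a new carbon-nitrogen bond. It reasoned that the bond given up would be the weakest in the reactant. It expected the sulfonyl group to stabilize the nitrogen of the product, and it concluded that the step would run clearly downhill.

To put an energy on the saddle point we need a convention: unless something else is named, an energy here is an electronic energy at ωB97M-V/def2-TZVP on geometries from B3LYP-D3(BJ)/def2-SVP in the gas phase and a barrier is counted from the reactant at its lowest located minimum.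

The calculation finds a barrier of 26.7 kcal/mol in electronic energy above the reactant at its lowest located minimum at ωB97M-V/def2-TZVP//B3LYP-D3(BJ)/def2-SVP in the gas phase.

The blind forecast of 22.0 kcal/mol for the barrier in electronic energy above the reactant at its lowest located minimum at ωB97M-V/def2-TZVP//B3LYP-D3(BJ)/def2-SVP in the gas phase lies 4.7 kcal/mol under the calculated value.

Now we walk through the kinds of energy. Zero-point energy comes in next, with a barrier of 25.5 kcal/mol in electronic energy with zero-point energy above the reactant at its lowest located minimum at ωB97M-V/def2-TZVP//B3LYP-D3(BJ)/def2-SVP in the gas phase. Enthalpy brings a barrier of 25.5 kcal/mol in enthalpy above the reactant at its lowest located minimum at ωB97M-V/def2-TZVP//B3LYP-D3(BJ)/def2-SVP in the gas phase. Free energy gives a barrier of 25.1 kcal/mol in free energy (harmonic, 1 atm) above the reactant at its lowest located minimum at ωB97M-V/def2-TZVP//B3LYP-D3(BJ)/def2-SVP in the gas phase. Read as a shift, at B3LYP-D3(BJ)/def2-SVP in the gas phase, free energy (harmonic, 1 atm) in place of electronic energy lowers the barrier, counted from the reactant at its lowest located minimum, by 1.6 kcal/mol. The treatment of low modes comes next, and we get a barrier of 25.4 kcal/mol in free energy (low modes after Grimme, 1 atm) above the reactant at its lowest located minimum at ωB97M-V/def2-TZVP//B3LYP-D3(BJ)/def2-SVP in the gas phase.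

A standard state names the reference concentration or pressure at which each species is taken when a free energy is quoted, and for dissolved species that is a fixed molar concentration.

The harmonic treatment at that state has a barrier of 25.1 kcal/mol in free energy (harmonic, 1 M) above the reactant at its lowest located minimum at ωB97M-V/def2-TZVP//B3LYP-D3(BJ)/def2-SVP in the gas phase. The Grimme treatment at that state has a barrier of 25.4 kcal/mol in free energy (low modes after Grimme, 1 M) above the reactant at its lowest located minimum at ωB97M-V/def2-TZVP//B3LYP-D3(BJ)/def2-SVP in the gas phase.

Where does the count start? Up to now every barrier has started from the reactant at its lowest located minimum. The minimum at the reactant end of the path is a starting point of its own, and from it we have a barrier of 26.7 kcal/mol in electronic energy above the minimum at the reactant end of the path at ωB97M-V/def2-TZVP//B3LYP-D3(BJ)/def2-SVP in the gas phase.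

Now to where the step leads. The step has a reaction energy of -16.2 kcal/mol in electronic energy between the reactant and the product, each at its lowest located minimum at ωB97M-V/def2-TZVP//B3LYP-D3(BJ)/def2-SVP in the gas phase.

The blind forecast of -18.0 kcal/mol for the reaction energy in electronic energy between the reactant and the product, each at its lowest located minimum at ωB97M-V/def2-TZVP//B3LYP-D3(BJ)/def2-SVP in the gas phase lies 1.8 kcal/mol under the calculated value and counts as a hit.

The path has a reaction energy of -16.2 kcal/mol in electronic energy between the minima at the two ends of the path at ωB97M-V/def2-TZVP//B3LYP-D3(BJ)/def2-SVP in the gas phase. The path also has a reaction energy of -23.7 kcal/mol in electronic energy between the minima at the two ends of the path at B3LYP-D3(BJ)/def2-SVP in the gas phase.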